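What happens in the reaction `C=C[N:4]=[N+:5]=[N-:9].C[C:3]1=[CH:6]C1>>C=C[N:4]1[N:5]=[N:9][C@H:6]2C[C@@:3]12C`, which bonds change between which atoms, and how high is its barrier? The step drawn here, read from left to right, is a 1,3-dipolar cycloaddition of an azide to an alkene.

One molecule, `C=C[N:4]=[N+:5]=[N-:9]`, is vinyl azide, with a chain of three nitrogen atoms: N4, N5 and N9. N4 carries the vinyl group, which holds its own carbon-carbon double bond. N5, in the centre of the chain, bears the formal positive charge and no substituent. N9, at the open end of the chain, bears the formal negative charge and no substituent. As drawn, a double bond joins N4 to N5, and another joins N5 to N9.

The partner, `C[C:3]1=[CH:6]C1`, is a cyclopropene: a ring of three carbon atoms, with C3 and C6 as the two alkene carbons and a methylene group as the third ring member. C3 carries a methyl group. C6 carries one hydrogen. The labels pair the atoms: N4 and C3 each carry a substituent, and N9 and C6 are the partners at the other end.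

Two bonds form in this step. N4-C3 is a new bond between the nitrogen that carries the vinyl group and the carbon that carries the methyl group. N9-C6 is a new bond between the end nitrogen of the azide and the carbon that carries the hydrogen. N4-N5 drops to a single bond. C3-C6 drops to a single bond and remains a ring bond. N5-N9 is drawn as a double bond on both sides of the arrow. No bond is drawn as breaking.

The product, `C=C[N:4]1[N:5]=[N:9][C@H:6]2C[C@:3]21C`, holds a new five-membered ring of N4, N5, N9, C6 and C3, fused through C3-C6 to the three-membered ring of the cyclopropene. N4 now bears the vinyl group, N5 and C3; N5 and N9 carry no formal charge and no substituent; C3 bears the methyl group and C6 its hydrogen, and both are drawn as stereocentres.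

Counted from the separated molecules; in this class two molecules meet at the saddle point; all at B3LYP-D3(BJ)/def2-SVP, geometries and harmonic frequencies too, as ideal gases at 298.15 K and 1 atm each. From electronic to Gibbs free energy a barrier adds three changes: zero-point energy, thermal enthalpy, and entropy times minus the temperature. This reaction's barrier: 9.5 kcal/mol in electronic energy, 22.2 kcal/mol in free energy; the correction is +12.7 kcal/mol. By itself the entropy term is +12.4 kcal/mol: two molecules that moved freely are one unit at the saddle point, and that motion is now vibration. 470 reactions of the class are counted: their median correction is +13.9 kcal/mol, and four of five run from +12.9 kcal/mol to +15.1 kcal/mol; here it lies under that range. Among these reactions a correction of +13.9 kcal/mol brought the electronic barrier to the one in free energy, within a margin of 1.2 kcal/mol, in at least four cases in five. Here: 9.5 kcal/mol plus 13.9 kcal/mol makes 23.4 kcal/mol, against 22.2 kcal/mol computed: 1.2 kcal/mol apart, inside the margin; the margin is the longer of that range's two sides from the median, so a reaction beyond the end nearer the median can still lie inside it.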